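I start with what is drawn: `Clc1cc[n:8]cc1.C#C[CH2:9][N+:2](C)(C)C>>C#C[CH2:9][n+:8]1ccc(Cl)cc1.C[N:2](C)C`. C9 is a methylene carbon with the alkyne on one side and N2 on the other. N2 bears three methyl groups and the formal positive charge. N8 is the ring nitrogen of the chloropyridine, and the chlorine sits on the ring carbon opposite it. On the right, N8 carries the methylene group and the formal charge, and N2 has left as neutral trimethylamine.

As drawn, from left to right, this step is a bimolecular transfer of an alkyl group from an onium salt to an azine or azole.

So two bonds change. N8-C9 forms and C9-N2 breaks. I keep hold of that and ask how hard it is.

The forecaster reasoned that the triple bond next to C9 would ease the attack at that carbon. It expected the neutral amine to be a reasonable leaving group but no excellent one. The forecaster reasoned that the chlorine would make N8 a weaker base and slightly raise the climb.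

Then the balance between the two sides. The forecaster argued that trimethylamine was the stronger base and that the chlorine weakened the pyridine further. It expected the alkyl group to sit less comfortably on N8, and it thought the spread of charge over the ring would compensate only in part. The step should therefore run uphill.

Now I want the height. Before any energy I fix the terms: the setting, unless another is named: electronic energy, ωB97M-V/def2-TZVP//B3LYP-D3(BJ)/ma-def2-SVP (with p functions on hydrogen), a conductor-like polarizable continuum model of acetonitrile, with a barrier measured from the separated molecules; the geometries were optimised in that medium too.

The calculation finds a 33.1 kcal/mol barrier at ωB97M-V/def2-TZVP//B3LYP-D3(BJ)/ma-def2-SVP (with p functions on hydrogen) in a conductor-like polarizable continuum model of acetonitrile, in electronic energy, above the separated molecules.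

The blind forecast of 25.0 kcal/mol for the barrier in electronic energy above the separated molecules at ωB97M-V/def2-TZVP//B3LYP-D3(BJ)/ma-def2-SVP (with p functions on hydrogen) in a conductor-like polarizable continuum model of acetonitrile turned out 8.1 kcal/mol too low.

That is one number for this saddle point, and I can quote others. I walk through them in order, starting from that bare electronic energy.

Zero-point energy comes next, and with it I have a 31.4 kcal/mol barrier at ωB97M-V/def2-TZVP//B3LYP-D3(BJ)/ma-def2-SVP (with p functions on hydrogen) in a conductor-like polarizable continuum model of acetonitrile, in electronic energy with zero-point energy, above the separated molecules.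

Enthalpy is the following kind, with a 32.1 kcal/mol barrier at ωB97M-V/def2-TZVP//B3LYP-D3(BJ)/ma-def2-SVP (with p functions on hydrogen) in a conductor-like polarizable continuum model of acetonitrile, in enthalpy, above the separated molecules.

Next comes the quantity that goes into a rate: the thermal work of carrying the reactants up to the saddle point.

The harmonic treatment arrives at a 41.5 kcal/mol barrier at ωB97M-V/def2-TZVP//B3LYP-D3(BJ)/ma-def2-SVP (with p functions on hydrogen) in a conductor-like polarizable continuum model of acetonitrile, in free energy (harmonic, 1 atm), above the separated molecules.

Treating the low modes after Grimme, I read a 43.3 kcal/mol barrier at ωB97M-V/def2-TZVP//B3LYP-D3(BJ)/ma-def2-SVP (with p functions on hydrogen) in a conductor-like polarizable continuum model of acetonitrile, in free energy (low modes after Grimme, 1 atm), above the separated molecules.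

Now I switch the standard state, and the harmonic treatment stands at a 39.6 kcal/mol barrier at ωB97M-V/def2-TZVP//B3LYP-D3(BJ)/ma-def2-SVP (with p functions on hydrogen) in a conductor-like polarizable continuum model of acetonitrile, in free energy (harmonic, 1 M), above the separated molecules.

The same switch on the Grimme treatment ends at a 41.4 kcal/mol barrier at ωB97M-V/def2-TZVP//B3LYP-D3(BJ)/ma-def2-SVP (with p functions on hydrogen) in a conductor-like polarizable continuum model of acetonitrile, in free energy (low modes after Grimme, 1 M), above the separated molecules.

That settles the climb. Now I go to where the step leads.

I first note a reaction energy of 10.7 kcal/mol at B3LYP-D3(BJ)/ma-def2-SVP (with p functions on hydrogen) in a conductor-like polarizable continuum model of acetonitrile, in electronic energy, between the minima at the two ends of the path.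

The path has a reaction energy of 12.6 kcal/mol at ωB97M-V/def2-TZVP//B3LYP-D3(BJ)/ma-def2-SVP (with p functions on hydrogen) in a conductor-like polarizable continuum model of acetonitrile, in electronic energy, between the minima at the two ends of the path.

The separated molecules show a reaction energy of 12.5 kcal/mol at ωB97M-V/def2-TZVP//B3LYP-D3(BJ)/ma-def2-SVP (with p functions on hydrogen) in a conductor-like polarizable continuum model of acetonitrile, in electronic energy, between the separate, relaxed molecules of the two sides.

The blind forecast of 6.0 kcal/mol for the reaction energy in electronic energy between the separate, relaxed molecules of the two sides at ωB97M-V/def2-TZVP//B3LYP-D3(BJ)/ma-def2-SVP (with p functions on hydrogen) in a conductor-like polarizable continuum model of acetonitrile turned out 6.5 kcal/mol too low.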